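The diene `[CH2:7]=[CH:6][C:9](=[CH2:8])C(F)(F)F` carries a trifluoromethyl group on C9, an inner carbon of the chain C8, C9, C6, C7. The alkene `[CH2:4]=[CH:2][N+](=O)[O-]` carries a nitro group on C2, while C4 is a plain methylene end.

Which bonds must change? C7-C4 forms and C8-C2 forms. C7-C6, C9-C8 and C4-C2 each drop to a single bond, and C6-C9 rises to a double bond. The product `O=[N+]([O-])[C@H:2]1[CH2:4][CH2:7][CH:6]=[C:9](C(F)(F)F)[CH2:8]1` is a cyclohexene with the nitro-bearing carbon joined to C8. The reacting atoms form a ring of six atoms at the transition state, and the approach is endo.

How high would one put the climb from the structures alone? The forecaster reasoned that the nitro group makes the alkene a strong acceptor and should bring the barrier beneath that of an unsubstituted diene and alkene. It reasoned that the trifluoromethyl group draws electron density out of the diene and should give back part of that advantage. For the reaction energy, the forecaster argued that two pi bonds are traded for two sigma bonds as the ring closes, and it thought that the substituents would change this little.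

A convention comes before any number: energies are given in electronic energy at ωB97M-V/def2-TZVP//B3LYP-D3(BJ)/def2-SVP in the gas phase, unless something else is named, and a barrier is counted from the separated molecules. With it fixed, the saddle point stands at a 14.9 kcal/mol barrier in electronic energy above the separated molecules at ωB97M-V/def2-TZVP//B3LYP-D3(BJ)/def2-SVP in the gas phase. On the height of the climb, the blind forecast of 17.0 kcal/mol for the barrier in electronic energy above the separated molecules at ωB97M-V/def2-TZVP//B3LYP-D3(BJ)/def2-SVP in the gas phase was 2.1 kcal/mol too high. The two sides of the reaction are separated by a reaction energy of -53.3 kcal/mol in electronic energy between the separate, relaxed molecules of the two sides at ωB97M-V/def2-TZVP//B3LYP-D3(BJ)/def2-SVP in the gas phase. The blind forecast of -37.0 kcal/mol for the reaction energy in electronic energy between the separate, relaxed molecules of the two sides at ωB97M-V/def2-TZVP//B3LYP-D3(BJ)/def2-SVP in the gas phase was 16.3 kcal/mol too high.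

From where else can the count begin? The two partners form a complex on the way in, and from there the calculation finds a 17.1 kcal/mol barrier in electronic energy above the complex of the two partners at ωB97M-V/def2-TZVP//B3LYP-D3(BJ)/def2-SVP in the gas phase. At the level of the geometry itself, counted from the complex of the two partners the barrier in electronic energy at B3LYP-D3(BJ)/def2-SVP in the gas phase is 3.7 kcal/mol higher than counted from the separated molecules. Keep basis-set superposition in mind: with a double-zeta basis, partners that sit close use each other's basis functions, so the complex and the saddle point both come out a few kcal/mol too low relative to the separated molecules.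

What do other levels give on the same geometries? Side by side, with the saddle point and the minima on both sides kept as optimised at B3LYP-D3(BJ)/def2-SVP, the barrier in electronic energy above the separated molecules in the gas phase comes to 7.8 kcal/mol at B3LYP-D3(BJ)/def2-SVP, 12.3 kcal/mol at B3LYP-D3(BJ)/def2-TZVP, 13.9 kcal/mol at M06-2X/def2-TZVP, 6.2 kcal/mol at PBE0-D3(BJ)/def2-SVP and 14.9 kcal/mol at ωB97M-V/def2-TZVP. As for the shifts, set against B3LYP-D3(BJ)/def2-SVP, B3LYP-D3(BJ)/def2-TZVP//B3LYP-D3(BJ)/def2-SVP raises the barrier, counted from the separated molecules, by 4.5 kcal/mol, both in electronic energy in the gas phase. With another functional, set against B3LYP-D3(BJ)/def2-SVP, M06-2X/def2-TZVP//B3LYP-D3(BJ)/def2-SVP raises the barrier, counted from the separated molecules, by 6.1 kcal/mol, both in electronic energy in the gas phase. In the remaining case, set against B3LYP-D3(BJ)/def2-SVP, PBE0-D3(BJ)/def2-SVP//B3LYP-D3(BJ)/def2-SVP lowers the barrier, counted from the separated molecules, by 1.6 kcal/mol, both in electronic energy in the gas phase.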